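The ring in which the bonds change has six atoms, and the reaction as drawn carries their labels: `CC(=O)N[c:8]1o[cH:6][cH:5][cH:4]1.COC(=O)C[CH:7]=[O:3]>>COC(=O)C[C@@H:7]1[C@@:8]2(NC(C)=O)O[C@H:6]([CH:5]=[CH:4]2)[O:3]1`. Going round, the ring runs through C8, C4, C5, C6, O3 and C7. C8 carries the amide nitrogen and stands beside the furan oxygen, and C6 is the other carbon beside that oxygen. C7 and O3 are the carbon and oxygen of the aldehyde group.

As drawn, from left to right, this step is a hetero-Diels-Alder reaction of a diene with a heterodienophile.

Two bonds form, C8-C7 and C6-O3. C4-C5 rises to a double bond, while C8-C4, C5-C6 and C7-O3 each drop to a single bond. The furan oxygen ends as a bridge between C8 and C6. The transition state is endo.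

How high does this saddle point stand, and does its height stay one number when the kind of energy changes? Where does the step end?

Unless something else is named, barriers are counted from the separated molecules and given in electronic energy, in the gas phase, at ωB97M-V/def2-TZVP//B3LYP-D3(BJ)/def2-SVP. The calculation places this endo saddle point at a 21.6 kcal/mol barrier at ωB97M-V/def2-TZVP//B3LYP-D3(BJ)/def2-SVP in the gas phase, in electronic energy, above the separated molecules.

What happens once the molecules vibrate? Counted with zero-point energy, the saddle point has a 24.1 kcal/mol barrier at ωB97M-V/def2-TZVP//B3LYP-D3(BJ)/def2-SVP in the gas phase, in electronic energy with zero-point energy, above the separated molecules. Counted as enthalpy, it has a 22.7 kcal/mol barrier at ωB97M-V/def2-TZVP//B3LYP-D3(BJ)/def2-SVP in the gas phase, in enthalpy, above the separated molecules.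

The next quantity is the one that enters a rate constant. The free energy of activation is the difference in Gibbs energy between the transition state and the reactants, each taken in a chosen standard state. For this step, the calculation arrives at a 40.6 kcal/mol barrier at ωB97M-V/def2-TZVP//B3LYP-D3(BJ)/def2-SVP in the gas phase, in free energy (harmonic, 1 atm), above the separated molecules.

Does the handling of the low modes matter? Treated after Grimme, they give a 39.9 kcal/mol barrier at ωB97M-V/def2-TZVP//B3LYP-D3(BJ)/def2-SVP in the gas phase, in free energy (low modes after Grimme, 1 atm), above the separated molecules.

And the standard state? With harmonic modes, the other choice gives a 38.7 kcal/mol barrier at ωB97M-V/def2-TZVP//B3LYP-D3(BJ)/def2-SVP in the gas phase, in free energy (harmonic, 1 M), above the separated molecules. With the Grimme treatment as well, the saddle point has a 38.0 kcal/mol barrier at ωB97M-V/def2-TZVP//B3LYP-D3(BJ)/def2-SVP in the gas phase, in free energy (low modes after Grimme, 1 M), above the separated molecules.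

That leaves the end of the path, the bridged product.

The step has a reaction energy of 4.4 kcal/mol at ωB97M-V/def2-TZVP//B3LYP-D3(BJ)/def2-SVP in the gas phase, in electronic energy, between the minima at the two ends of the path.

The path has a reaction energy of 12.8 kcal/mol at B3LYP-D3(BJ)/def2-SVP in the gas phase, in electronic energy, between the minima at the two ends of the path.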